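Student: What has to happen at the bonds in this step, `c1cc(/N=N/c2[c:5](noc2N)[O-:4])ccc1/N=N/c1ccccc1.Fc1ccc([CH2:1][Br:9])cc1>>c1cc(ccc1[CH2:1][O:4][c:5]1c(c(N)on1)/N=N/c1ccc(/N=N/c2ccccc2)cc1)F.[Br-:9]`, and what does the calculation say about it?

Tutor: Begin with the bonds. O4-C1 forms and C1-Br9 breaks, and those are the two drawn changes. The change drawn is a displacement of halide from an alkyl halide by an aryloxide.

Now look at what surrounds the reacting atoms. In the substrate, O4 is drawn as an anion on C5, a carbon of a five-membered ring that holds one oxygen and one nitrogen besides its three carbons. C5 is bonded to the ring nitrogen and to the ring carbon that carries the azo chain. That chain runs through a benzene ring and a second azo link to a phenyl ring. The remaining ring carbon bears an amino group. In the fluorobenzyl bromide, C1 is a methylene carbon, bonded to Br9 and to a benzene ring with fluorine in the para position. In the product O4 bridges C5 and C1, and Br9 stands alone as bromide. The amino group, both azo links and the fluorine are drawn unchanged on both sides of the arrow.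

Two lengths frame the question: the calculation returns a C1-Br9 length of 1.98 Å at the path's start and O4-C1 at 1.47 Å at the path's product end. Take the saddle point: how long are the two bonds there? The transition state shows 2.00 Å for O4-C1 and 2.53 Å for C1-Br9 at the saddle.

How much bond does each of them keep at that geometry? A word on terms: Wiberg bond orders and charges were computed with GFN2-xTB. The optimised structure shows O4-C1 with a bond order of 0.32 in the transition structure and C1-Br9 with a bond order of 0.44. And the bond that holds O4 to the ring? That one stands with C5-O4 with a bond order of 1.33.

Which partner gives electrons? The substrate has given up charge at the saddle point, and the fluorobenzyl bromide has taken up charge at the saddle point.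

How high is the step? Numbers mean gas-phase free energy (298 K, 1 atm, low modes after Grimme), measured from the complex of the two partners, where nothing else is named. Energies and geometries come from a neural network potential named OrbMol v2. For this displacement the calculation arrives at a barrier that comes to 15.9 kcal/mol. The barrier is that of one starting conformer. The potential imitates ωB97M-V/def2-TZVPD.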